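The bonds that have to be made and broken are read from the atom labels of the reaction as drawn, `[CH:2]#[N+:6][CH2-:5].CO/[CH:9]=[CH:7]/C>>CO[C@H:9]1[CH2:5][N:6]=[CH:2][C@@H:7]1C`. The step drawn here, read from left to right, is a 1,3-dipolar cycloaddition of a nitrile ylide to an alkene. C2-C7 and C5-C9 are the two new bonds on the product side, and no bond between two atoms is gone. C7-C9 drops to a single bond, and the carbon-nitrogen triple bond of the ylide becomes a double bond. The ylide `[CH:2]#[N+:6][CH2-:5]` is a three-atom chain of C2, N6 and C5, with the formal positive charge on N6 and the formal negative charge on C5; C2 carries one hydrogen and C5 two. The alkene `C/[CH:7]=[CH:9]/OC` has a methoxy group and one hydrogen on C9, and a methyl group and one hydrogen on C7, the two groups drawn trans across the double bond. The product `CO[C@H:9]1[CH2:5][N:6]=[CH:2][C@@H:7]1C` is neutral and has a five-membered ring with one nitrogen. Its ring carbons C7 and C9 are stereocentres, each drawn with a defined configuration. All energies are electronic energies in the gas phase; a reaction energy is the difference between the separate, relaxed molecules of the two sides; only the level of the energy changes: the geometries are those of B3LYP-D3(BJ)/def2-SVP. For this step the calculation gives a reaction energy of -65.3 kcal/mol at B3LYP-D3(BJ)/def2-SVP and of -61.8 kcal/mol at B3LYP-D3(BJ)/def2-TZVP: the reaction energy shifts by +3.5 kcal/mol. In this class, with 262 steps counted, shifts run from +4.1 kcal/mol to +5.8 kcal/mol in eight cases of ten, with a median of +4.9 kcal/mol; this step, one of those counted, lies under that span. For a further step in this class, the estimate of the reaction energy at B3LYP-D3(BJ)/def2-TZVP is the value at B3LYP-D3(BJ)/def2-SVP plus 4.9 kcal/mol, allowing 0.9 kcal/mol, as far as that span reaches from the median; the margin is on the shift between the two levels alone, not on how accurate either level is. Worked on this step, -65.3 kcal/mol plus 4.9 kcal/mol makes -60.4 kcal/mol; the value computed at B3LYP-D3(BJ)/def2-TZVP is -61.8 kcal/mol, a gap of 1.4 kcal/mol, outside the margin. On the same geometries the more reliable ωB97M-V/def2-TZVP gives this step a reaction energy of -72.9 kcal/mol.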